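Question: for the addition of `C=C[C:5]#[N+:4][O-:3]` to `O=C1C=CC(=O)[C:6](Cl)=[CH:2]1`, which bonds change, and what does the barrier come to at each level applied to the same set of optimised structures?

Answer. Two bonds have to be made: C5-C6 forms and O3-C2 forms. Nothing is marked as breaking. C5 is the carbon end and O3 the oxygen end of the three-atom unit C5, N4, O3 in `C=C[C:5]#[N+:4][O-:3]`, and C5 also carries the vinyl group. C6 bears the chlorine atom in `O=C1C=CC(=O)[CH:2]=[C:6]1Cl`, and C2 is its neighbour with one hydrogen. In the drawn structures C5-N4 goes from a triple to a double bond, and C6-C2 drops to a single bond. The product is `C=C[C:5]1=[N:4][O:3][C@H:2]2C(=O)C=CC(=O)[C@@:6]12Cl`. At the saddle point the reacting atoms form a ring of five atoms: C5, N4, O3, C2 and C6.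

How high is the saddle point above the two molecules, and what does the addition set free? The convention comes before any energy: unless something else is named, an energy here is an electronic energy at B3LYP-D3(BJ)/def2-SVP in the gas phase, and a barrier is counted from the separated molecules. The geometry's own level yields a barrier in electronic energy above the separated molecules at B3LYP-D3(BJ)/def2-SVP in the gas phase that comes to 7.1 kcal/mol. For the whole addition the same level has a reaction energy in electronic energy between the separate, relaxed molecules of the two sides at B3LYP-D3(BJ)/def2-SVP in the gas phase that comes to -31.8 kcal/mol.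

What part does the dispersion term play in this barrier? In the calculation, at B3LYP-D3(BJ)/def2-SVP, in electronic energy, the D3(BJ) dispersion term lowers the barrier, counted from the separated molecules, by 9.7 kcal/mol. Single points on the same structures with that term left out furnish a barrier in electronic energy above the separated molecules at B3LYP/def2-SVP//B3LYP-D3(BJ)/def2-SVP in the gas phase that comes to 16.7 kcal/mol.

What do the remaining levels say for the same saddle point and minima? With the other small basis set, set against B3LYP-D3(BJ)/def2-SVP, B3LYP-D3(BJ)/6-31G(d)//B3LYP-D3(BJ)/def2-SVP lowers the barrier, counted from the separated molecules, by 1.2 kcal/mol, both in electronic energy in the gas phase. The corresponding value is a barrier in electronic energy above the separated molecules at B3LYP-D3(BJ)/6-31G(d)//B3LYP-D3(BJ)/def2-SVP in the gas phase that comes to 5.9 kcal/mol. For the dispersion-free partner of that level, set against B3LYP-D3(BJ)/def2-SVP, B3LYP/6-31G(d)//B3LYP-D3(BJ)/def2-SVP raises the barrier, counted from the separated molecules, by 8.5 kcal/mol, both in electronic energy in the gas phase. Its value is a barrier in electronic energy above the separated molecules at B3LYP/6-31G(d)//B3LYP-D3(BJ)/def2-SVP in the gas phase that comes to 15.5 kcal/mol, and beside it stands a reaction energy in electronic energy between the separate, relaxed molecules of the two sides at B3LYP/6-31G(d)//B3LYP-D3(BJ)/def2-SVP in the gas phase that comes to -25.1 kcal/mol.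

Next comes the triple-zeta basis set: set against B3LYP-D3(BJ)/def2-SVP, B3LYP-D3(BJ)/def2-TZVP//B3LYP-D3(BJ)/def2-SVP raises the barrier, counted from the separated molecules, by 4.1 kcal/mol, both in electronic energy in the gas phase. The reaction energy there is a reaction energy in electronic energy between the separate, relaxed molecules of the two sides at B3LYP-D3(BJ)/def2-TZVP//B3LYP-D3(BJ)/def2-SVP in the gas phase that comes to -26.3 kcal/mol.

The remaining level keeps this basis set: set against B3LYP-D3(BJ)/def2-SVP, ωB97X-D/def2-TZVP//B3LYP-D3(BJ)/def2-SVP raises the barrier, counted from the separated molecules, by 8.6 kcal/mol, both in electronic energy in the gas phase. For the addition as a whole it returns a reaction energy in electronic energy between the separate, relaxed molecules of the two sides at ωB97X-D/def2-TZVP//B3LYP-D3(BJ)/def2-SVP in the gas phase that comes to -32.2 kcal/mol.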